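`N#C[C:7]#[N+:8][CH-:1][C:5]1=[C:2]([CH3:4])CCCC1>>N#C/[CH:7]=[N:8]/[CH:1]=[C:5]1/CCCC[C:2]1=[CH2:4]`

`c1coc([C:7]#[N+:8][CH-:1][C:5]2=[C:2]([CH3:4])CCCC2)c1>>c1coc(/[CH:7]=[N:8]/[CH:1]=[C:5]2/CCCC[C:2]2=[CH2:4])c1`

As drawn, from left to right, either reaction is a [1,6] shift of hydrogen from a methyl group, cis to the dipole on the far carbon of the vinyl group, to the nitrile carbon of a C-vinyl nitrile ylide, giving a 2-azatriene.

The cyano member and the 2-furyl member share one skeleton: a six-membered carbon ring that holds the double bond C2-C5 and four methylene groups. C2 bears a methyl group, whose carbon is C4. C5 bears the ylide chain: C1, with one hydrogen and the formal negative charge; then N8, with the formal positive charge; then C7, joined to N8 by a triple bond as drawn. C4, C2, C5, C1, N8 and C7 thus form an unbranched chain of six heavy atoms, and H4 is one of the three hydrogens on C4. In both reactions, the H4-C4 bond breaks and the H4-C7 bond forms. In the same step, C4-C2 rises to a double bond, C2-C5 drops to a single bond, and C5-C1 rises to a double bond. The triple bond of the ylide becomes a double bond. The one changed group stands on C7, the atom that gains the bond to H4, and so sits directly on a reacting atom. In the cyano member it is a cyano group, attached through its carbon. In the 2-furyl member it is a five-membered ring of four carbons and one oxygen, attached through a carbon next to the oxygen. Each product is neutral, with C4 as a methylene end on the ring, C1 doubly bonded to the ring atom C5, and C7 carrying the former H4 and the changed group.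

All barriers here are electronic energies from one level, B3LYP-D3(BJ)/def2-SVP; the two barriers have the same kind of zero: the reactant at its lowest located minimum; no structure is optimised anew in the solvent model: the geometries are the gas-phase ones; two barriers that lie 1.0 kcal/mol or less apart count as too close to call.

The cyano member's barrier stands at 15.6 kcal/mol and the 2-furyl member's at 13.3 kcal/mol in the gas phase: the two lie 2.3 kcal/mol apart, and the 2-furyl member has the lower barrier.

In a conductor-like polarizable continuum model of acetonitrile the barrier is 17.0 kcal/mol for the cyano member and 14.6 kcal/mol for the 2-furyl member; between the two lies a gap of 2.4 kcal/mol, the 2-furyl member being the lower.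

Going from the gas phase to the conductor-like model of acetonitrile, the barrier of the cyano member moves by +1.4 kcal/mol, that of the 2-furyl member by +1.3 kcal/mol; the gap between the two, counted as the 2-furyl member's barrier less the cyano member's, changes from -2.3 kcal/mol to -2.4 kcal/mol, by 0.1 kcal/mol.

Taking the counted pairs of the class together, 123 pairs of 113 reactions, by size, the median move is 1.1 kcal/mol for a barrier and 0.2 kcal/mol for a gap, and eight gaps of ten move by 0.6 kcal/mol or less; where the gap is called in the gas phase, in 40 pairs, the order holds in the conductor-like model of acetonitrile in 33, turns in none and is too close to call in 7; this pair is among those counted.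

Turning to a further pair of the class, carry the gap over from the gas phase to the conductor-like model of acetonitrile unchanged and allow 0.6 kcal/mol, which covers eight cases of ten; a single barrier is another matter: its median move, 1.1 kcal/mol, is at least twice the gap's, 0.2 kcal/mol; the 0.6 kcal/mol comes from the spread of the gaps' moves and says nothing of the error of the continuum model.

With 0.1 kcal/mol, the move of this pair's gap lies within the allowance of 0.6 kcal/mol; the 2-furyl member has the lower barrier in the gas phase and in the conductor-like model of acetonitrile alike: the order holds.

How often such an estimate holds was counted on some computed cases of the class; for further cases it may hold less often.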